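We put the molecule on the board: `O=c1cc[c:6]([NH:5][C:2]([c:1]2ccccc2F)=[O:3])cn1-c1ccccc1`. We begin at the far end, at the phenyl ring on the ring nitrogen of the pyridone. We walk across the pyridone, whose carbonyl sits on the carbon beside that nitrogen, and we reach C6, which carries N5. N5 holds H5 and C2. C2 holds O3 and also C1 of a benzene ring, with a fluorine on the ring carbon beside C1. The motion is a rotation about the bond from carbon to nitrogen of an N-aryl amide. The axis is C2-N5, with O3 and C1 on its carbon end, and C6 and H5 on its nitrogen end. OrbMol v2 (a neural network potential) supplied energies and coordinates. The drawing leaves several questions open. Which group faces O3 at each end of the path? Does N5 pyramidalise as the axis turns? Does C2-N5 stretch on the way? Do the rings stay still while all this happens?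

We take the groups around the axis in turn. At the start C6 stands on the side of O3, and at the end H5 does. The torsion angle O3-C2-N5-C6 is about 0° at the start, -61° at the saddle and about -170° at the end. The torsion O3-C2-N5-H5 runs from about 180° through 63° in the transition state to about 5°. At the saddle point C6 and H5 straddle the carbonyl plane and lean toward O3. Now we read the bonds and the angles. At the saddle point C2-N5 measures 1.44 Å; it is 1.36 Å at the start and 1.37 Å at the end. At the transition state the angle sum at N5 comes to about 335°; it is 360° at the start and 359° at the end. C2-O3 passes from 1.22 Å at the start to 1.20 Å at the transition state and to 1.21 Å at the end. C2-C1 goes from 1.51 Å through 1.49 Å in the transition state to 1.50 Å. Then we look outward, to the rings on each side. A turn about N5-C6 comes with the motion, and a turn about C2-C1 comes with the motion. OrbMol v2 approximates ωB97M-V with def2-TZVPD. With the source named, we turn to the energies. Gas-phase electronic energy is meant, measured from the first minimum. The path crosses a barrier of 19.8 kcal/mol. The path began from one starting conformer. The profile also carries a barrier of 17.8 kcal/mol for the way back, and the second minimum sits 2.0 kcal/mol above the first. Just one of the two paths over the top was calculated.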